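One bond has to be made and none has to break in `CO[C:3](=[CH2:2])[CH-:5][N+:1]#[C:4]c1ccc(C)cc1>>CO[C:3]1=[CH:5][N:1]=[C:4](c2ccc(C)cc2)[CH2:2]1`: C4-C2 forms. The remaining differences between the two drawings lie in bonds that stay in place. C3-C2 drops to a single bond, and C5-C3 rises to a double bond. C4-N1 is drawn triple in the reactant and double in the product.

Throughout, by bond order is meant the Wiberg bond order in the IAO basis, by charge the IAO charge. In the reactant, C5 bears one hydrogen and the formal negative charge, and N1 bears the formal positive charge. C3 carries the methoxy group and is joined to C2 and C5. C4 carries the aryl ring with its methyl group. The atoms C2, C3, C5, N1 and C4 are linked one to the next, with C2 and C4 at the two ends of the row, and C4-C2 closes that row into a ring. C2 holds two hydrogens on both sides of the arrow. N1 has C5 and C4 as its neighbours on both sides as well. C4 has N1 and its aryl ring as neighbours in the reactant, and it gains C2 as a third neighbour in the product. The product carries no formal charges and holds a five-membered ring with one nitrogen in it.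

As drawn, from left to right, this step is a 1,5-electrocyclisation of a C-vinyl nitrile ylide. Three things remain open: how high the barrier stands, where on the path the transition state lies, and how far C4-C2 has come there.

The setting, unless another is named: electronic energy, B3LYP-D3(BJ)/def2-SVP, the gas phase, with a barrier measured from the minimum at the reactant end of the path. Along the path the bonds change in one stage. The atoms to look at are C4 and C2, and once 1% of the stretch of the path in which the bonds change lies behind, the electronic energy at B3LYP-D3(BJ)/def2-SVP in the gas phase has come to 9.5 kcal/mol above the minimum at the reactant end of the path; C4-C2 measures 2.76 Å (bond order 0.12).

How high is the barrier? The calculation gives a 12.5 kcal/mol barrier above the minimum at the reactant end of the path, in electronic energy at B3LYP-D3(BJ)/def2-SVP in the gas phase. Beside it stands an 11.2 kcal/mol barrier above the minimum at the reactant end of the path, in electronic energy at ωB97M-V/def2-TZVP//B3LYP-D3(BJ)/def2-SVP in the gas phase.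

Where does the transition state lie? 31% of the stretch of the path in which the bonds change lies before the transition state.

How far has C4-C2 come at the transition state? At the transition state the forming bond stands at 25% of its change in bond order; under 40% counts as early and over 60% as late, so it is early; the per cent of the stretch measures something else, the place on the way. For C4 and C2 at the transition state, once 31% of the stretch of the path in which the bonds change lies behind, the electronic energy at B3LYP-D3(BJ)/def2-SVP in the gas phase has come to 12.5 kcal/mol above the minimum at the reactant end of the path; C4-C2 measures 2.43 Å (bond order 0.31).

From the point at 31% of that stretch the energy has 51.2 kcal/mol yet to fall to the minimum at the product end of the path. The step has a reaction energy that comes to -38.7 kcal/mol between the minima at the two ends of the path, in electronic energy at B3LYP-D3(BJ)/def2-SVP in the gas phase.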